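Read the reactant `[H]/N=[C:6](\C)[CH2:1][CH:9](O)[OH:7]` as drawn. C6 is an imine carbon that carries a methyl group and the methylene C1. C1 is bonded to C9, and C9 bears two hydroxyl groups, one of them through O7. The same molecule with the labels of the other channel is `[H]/[N:2]=[C:6](\C)[CH2:1][CH:9](O)[OH:7]`: there the imine nitrogen is N2 and the hydrogen on O7 is H7.

The molecule can fall apart in two ways, each giving two small molecules. In channel 1, `[H]/N=[C:6](\C)[CH2:1][CH:9](O)[OH:7]>>O[CH:9]=[CH2:1].[H]/N=[C:6](\C)[OH:7]`, C6-O7 forms, C1-C6 breaks and C9-O7 breaks. The hydroxyl group changes hands between the two carbons, and the products are `[CH2:1]=[CH:9]O` and `[H]/N=[C:6](\C)[OH:7]`. The reacting atoms C6, C1, C9 and O7 make a ring of four. In channel 2, `[H]/[N:2]=[C:6](\C)[CH2:1][CH:9](O)[OH:7]>>O[CH:9]=[O:7].C[C:6]([NH2:2])=[CH2:1]`, N2-H7 forms, H7-O7 breaks and C1-C9 breaks. The products are `O=CO` and `C=C(C)N`, and the reacting atoms make a ring of six.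

A forecaster who saw only the structures weighed the two rings. The forecaster reasoned that the six-atom ring of channel 2 would let the hydrogen shift between two electronegative atoms while electrons flow smoothly round to a new carbonyl group. The forecaster argued that the four-atom ring of channel 1 would be a poorly oriented shift of an oxygen group, with the oxygen expected to bond to one carbon while partly attached to the other. It also thought that the products of channel 1 would be the less stabilised pair. The forecaster expected that channel 2 would have the lower barrier, and that the gap between the two would be clear.

Now the geometry at each saddle point. For the four-atom ring the calculation gives 1.62 Å for C6-O7 and 1.71 Å for C1-C6 and 2.02 Å for C9-O7 at the transition state of channel 1. For the six-atom ring it gives 1.09 Å for N2-H7 and 1.54 Å for H7-O7 and 1.80 Å for C1-C9 at the transition state of channel 2.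

How far has each bond come? A word on the yardstick: the bond orders are of Wiberg's kind, in the IAO basis, at B3LYP-D3(BJ)/def2-SVP on the data set's geometries. In the four-atom ring, at the transition state of channel 1, C1-C6 is less advanced than C6-O7, and at the transition state of channel 1, C9-O7 is further along than C1-C6. In the six-atom ring the hydrogen transfer comes into view: H7-O7 and N2-H7 are about equally far along at the transition state of channel 2. On the carbon-carbon bond there, H7-O7 is further along than C1-C9 at the transition state of channel 2. Setting the two saddle points side by side, the mean share of their change in bond order that the three forming and breaking bonds have made at the transition state of channel 1, 52%, is smaller than that at the transition state of channel 2, 60%. By the calculation, the transition state is central in both channels, and the synchronicity at the transition state of channel 1, 0.78, and that at the transition state of channel 2, 0.78, are about the same.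

Next the energies, and their convention: energies are given in electronic energy at B3LYP-D3/TZVP in the gas phase, unless something else is named, and a barrier is counted from the reactant as the data set optimised it on its own. The energies are the RGD1 data set's own, at B3LYP-D3/TZVP; the set assigned each saddle point to its reaction with a trained classifier and reports no path followed from any of them at a DFT level; bond orders and charges are ours, at B3LYP-D3(BJ)/def2-SVP on the data set's geometries. On the two product sides, the reaction energy in electronic energy at B3LYP-D3/TZVP in the gas phase (between the molecules of the two sides, each as the data set optimised it on its own) on channel 2, 4.7 kcal/mol, is lower than that on channel 1, 14.2 kcal/mol.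

How high are the two barriers? On the two barriers: the blind forecast that channel 2 would have the lower barrier holds: the barrier in electronic energy at B3LYP-D3/TZVP in the gas phase (above the reactant as the data set optimised it on its own) on channel 2, 21.0 kcal/mol, is lower than that on channel 1, 72.5 kcal/mol. By the calculation, the barrier in electronic energy at B3LYP-D3/TZVP in the gas phase (above the reactant as the data set optimised it on its own) of channel 2 lies 51.5 kcal/mol below that of channel 1. The verdict reads that channel 2 is favoured over channel 1, of the channels that the data set holds from this reactant. On the size of the gap: the blind forecast of 20.0 kcal/mol for the gap by which channel 2 would lie below the other, both barriers taken in electronic energy at B3LYP-D3/TZVP in the gas phase (above the reactant as the data set optimised it on its own), came out 31.5 kcal/mol too small.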